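I start from the substituents. In `C/[C:8]([CH3:6])=[C:1](\C1CCC1)[CH:4]=[O:9]>>C[C:8](=[CH2:6])/[C:1](C1CCC1)=[CH:4]\[OH:9]`, C8 carries two methyl groups, one of them C6, while C1 carries a cyclobutyl ring, joined through one of its four carbons, and the aldehyde carbon C4. The step drawn here, read from left to right, is a [1,5] sigmatropic shift of hydrogen from a methyl group, cis to the carbonyl group, to the oxygen of an enone or enal, giving a dienol. Neither C8 nor C1 bears a hydrogen: each has three carbon neighbours. C4 bears one hydrogen of its own, and its oxygen is O9.

The left side is an enal, with the aldehyde group on C1 and a carbon-carbon double bond between C1 and C8. C6 is a methyl carbon with three hydrogens, and H6 is the one that moves. The right side is a dienol with the same atoms: one molecule goes in and one comes out. There, C6 is a terminal methylene carbon and O9 is a hydroxyl oxygen on C4.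

The new bond on the product side is H6-O9, and the bond that is gone is H6-C6: H6 passes from C6 to O9. C6-C8 rises to a double bond. C8-C1 drops to a single bond. C1-C4 rises to a double bond. C4-O9 drops to a single bond.

The comparison is of electronic energies in the gas phase; the geometries come from B3LYP-D3(BJ)/def2-SVP and stay the same at both levels; a reaction energy is the difference between the reactant and the product, each at its lowest located minimum. This step's reaction energy reads 4.7 kcal/mol at M06-2X/def2-TZVP and 6.7 kcal/mol at ωB97M-V/def2-TZVP; that is a shift of +2.0 kcal/mol. For this class (153 counted steps), the median shift is +1.8 kcal/mol, with eight of ten between +1.5 kcal/mol and +2.0 kcal/mol; this step is among those counted and lies at the upper end of that span. For a further step in this class, the estimate of the reaction energy at ωB97M-V/def2-TZVP is the value at M06-2X/def2-TZVP plus 1.8 kcal/mol, allowing 0.3 kcal/mol, as far as that span reaches from the median; what the margin covers is the shift's spread among the counted steps, not the error of either level. Worked on this step, 4.7 kcal/mol plus 1.8 kcal/mol makes 6.5 kcal/mol; the calculation at ωB97M-V/def2-TZVP has 6.7 kcal/mol; 0.2 kcal/mol apart, inside the margin.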